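I begin at the reactant end of the path, where every bond is still as drawn on the left. The reaction I have to run is `c1ccc([CH:1]=[N+:6]=[N-:9])cc1.C[C:2]#[C:7]c1ccoc1>>C[C:2]1=[C:7](c2ccoc2)[N:9]=[N:6][C@H:1]1c1ccccc1`. The step drawn here, read from left to right, is a 1,3-dipolar cycloaddition of a diazo compound to an alkyne. I take the two molecules one at a time. The diazo compound is `[N-:9]=[N+:6]=[CH:1]c1ccccc1`. C1 carries a hydrogen and the phenyl ring. C1 is double-bonded to N6, and N6 is double-bonded to the terminal N9. N6 has the formal positive charge and N9 the formal negative charge. The alkyne is `C[C:2]#[C:7]c1ccoc1`. C2 carries the methyl group, C7 carries the furan ring, and C2-C7 is a triple bond.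

Now the right side: `C[C:2]1=[C:7](c2ccoc2)[N:9]=[N:6][C@H:1]1c1ccccc1`. Two bonds must form, C1-C2 and N9-C7. C1-N6 drops to a single bond. C2-C7 is a double bond on the right. Going round the new ring: C1 is joined to C2, C2 to C7, C7 to N9, N9 to N6, and N6 back to C1, so five atoms close a ring. The methyl group stays on C2, the furan ring on C7, the phenyl ring on C1. That is the drawing settled.

Now I want numbers, and I fix what they mean. Unless something else is named, barriers are counted from the complex of the two partners and given in electronic energy, in the gas phase, at B3LYP-D3(BJ)/def2-SVP. By bond order is meant the Wiberg bond order in the IAO basis, by charge the IAO charge.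

I watch two pairs of atoms on the climb: C1 with C2, and N9 with C7. The point at 26% of the stretch of the path in which the bonds change has an electronic energy at B3LYP-D3(BJ)/def2-SVP in the gas phase of 21.4 kcal/mol above the complex of the two partners, with 2.34 Å for C1-C2 (bond order 0.21), 2.35 Å for N9-C7 (0.19).

Where does the transition state lie? The transition state lies at 32% of the stretch of the path in which the bonds change. How high is it? The calculation gives a barrier of 21.9 kcal/mol at B3LYP-D3(BJ)/def2-SVP in the gas phase, in electronic energy, above the complex of the two partners. A second computed figure is a barrier of 23.6 kcal/mol at ωB97M-V/def2-TZVP//B3LYP-D3(BJ)/def2-SVP in the gas phase, in electronic energy, above the complex of the two partners. How far along is the transition state by bond order? Early or late is judged here by the bond orders: on average the two forming bonds have come 27% of their way at the transition state (early under 40%, late over 60%), which makes it early; the place on the way, in per cent of the stretch, is a second measure. The path runs in one stage.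

Now I go on past the saddle and look again at C1-C2 and N9-C7. The point at 98% of the stretch of the path in which the bonds change has an electronic energy at B3LYP-D3(BJ)/def2-SVP in the gas phase of 28.0 kcal/mol below the complex of the two partners, with 1.55 Å for C1-C2 (bond order 0.97), 1.56 Å for N9-C7 (0.98). At 98% of that stretch the path is not yet at its end: the energy there lies 13.6 kcal/mol above the minimum at the product end of the path. The step has a reaction energy of -41.6 kcal/mol at B3LYP-D3(BJ)/def2-SVP in the gas phase, in electronic energy, between the minima at the two ends of the path.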